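`Cl/[CH:1]=[CH:3]\[CH:9]=[CH2:5].O=C1C=C(Br)C(=O)[CH:2]=[CH:6]1`

Six carbons make up the ring of reacting atoms at the saddle point: C1, C3, C9 and C5 from the chlorodiene `C=C/C=C\Cl`, and C2 and C6 from the bromoquinone `O=C1C=CC(=O)C(Br)=C1`. With labels the whole step is `Cl/[CH:1]=[CH:3]\[CH:9]=[CH2:5].O=C1C=C(Br)C(=O)[CH:2]=[CH:6]1>>O=C1C=C(Br)C(=O)[C@H:2]2[C@@H:1](Cl)[CH:3]=[CH:9][CH2:5][C@@H:6]12`.

Reading the drawn structures is simple. C1 carries the chlorine and C5 is the plain methylene end of the diene. C2 and C6 are the two carbons of the quinone double bond that has no bromine on it. Two bonds form. C5-C6 is a new bond, and C1-C2 is a new bond as well. Inside the diene, C5-C9 drops to a single bond, C3-C1 drops to a single bond, and C9-C3 rises to a double bond. On the quinone side, C6-C2 drops to a single bond. The product `O=C1C(Br)=CC(=O)[C@@H]2CC=C[C@H](Cl)[C@H]12` is two six-membered rings sharing one edge, with the chlorine next to a ring junction. The approach located in the calculation is the exo one.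

As a bench chemist I read a barrier from a paper as one number. How high is this barrier, and what does each of the other available levels make of it? How many kcal/mol separate them for this one saddle point? The saddle point and the minima on both sides were optimised once; every other level is a single point on those structures. As for the convention, the level is B3LYP-D3(BJ)/def2-SVP in the gas phase and the energies are given in electronic energy, unless something else is named; a barrier is counted from the separated molecules.

With the optimisation's own level as the start, the barrier in electronic energy above the separated molecules in the gas phase, always with the saddle point and the minima on both sides as optimised at B3LYP-D3(BJ)/def2-SVP, comes to 14.3 kcal/mol at B3LYP-D3(BJ)/def2-SVP, 15.1 kcal/mol at B3LYP-D3(BJ)/6-31G(d), 18.5 kcal/mol at M06-2X/6-31G(d), 21.3 kcal/mol at M06-2X/def2-TZVP, 20.0 kcal/mol at ωB97X-D/def2-SVP and 24.3 kcal/mol at ωB97X-D/def2-TZVP.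

The reaction energies come next, level by level. The geometry's own level yields a reaction energy of -43.0 kcal/mol in electronic energy between the separate, relaxed molecules of the two sides at B3LYP-D3(BJ)/def2-SVP in the gas phase. Then comes a reaction energy of -41.2 kcal/mol in electronic energy between the separate, relaxed molecules of the two sides at B3LYP-D3(BJ)/6-31G(d)//B3LYP-D3(BJ)/def2-SVP in the gas phase. The next entry is a reaction energy of -46.6 kcal/mol in electronic energy between the separate, relaxed molecules of the two sides at M06-2X/6-31G(d)//B3LYP-D3(BJ)/def2-SVP in the gas phase. After it stands a reaction energy of -40.3 kcal/mol in electronic energy between the separate, relaxed molecules of the two sides at M06-2X/def2-TZVP//B3LYP-D3(BJ)/def2-SVP in the gas phase. The fifth value is a reaction energy of -50.2 kcal/mol in electronic energy between the separate, relaxed molecules of the two sides at ωB97X-D/def2-SVP//B3LYP-D3(BJ)/def2-SVP in the gas phase. The list closes with a reaction energy of -41.3 kcal/mol in electronic energy between the separate, relaxed molecules of the two sides at ωB97X-D/def2-TZVP//B3LYP-D3(BJ)/def2-SVP in the gas phase.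

Now the shifts of the barrier, in the same order of levels. Set against B3LYP-D3(BJ)/def2-SVP, B3LYP-D3(BJ)/6-31G(d)//B3LYP-D3(BJ)/def2-SVP moves the barrier, counted from the separated molecules, by 0.8 kcal/mol, which counts as about the same, both in electronic energy in the gas phase. Set against B3LYP-D3(BJ)/def2-SVP, M06-2X/6-31G(d)//B3LYP-D3(BJ)/def2-SVP raises the barrier, counted from the separated molecules, by 4.2 kcal/mol, both in electronic energy in the gas phase. Set against B3LYP-D3(BJ)/def2-SVP, M06-2X/def2-TZVP//B3LYP-D3(BJ)/def2-SVP raises the barrier, counted from the separated molecules, by 7.0 kcal/mol, both in electronic energy in the gas phase. Set against B3LYP-D3(BJ)/def2-SVP, ωB97X-D/def2-SVP//B3LYP-D3(BJ)/def2-SVP raises the barrier, counted from the separated molecules, by 5.7 kcal/mol, both in electronic energy in the gas phase. Set against B3LYP-D3(BJ)/def2-SVP, ωB97X-D/def2-TZVP//B3LYP-D3(BJ)/def2-SVP raises the barrier, counted from the separated molecules, by 10.1 kcal/mol, both in electronic energy in the gas phase.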